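In `FC(F)[c:8]1[n:2][n:6][n:3](-c2ccccc2)[n:7]1>>FC(F)[C:8]#[N+:7][N-:3]c1ccccc1.[N:2]#[N:6]`, the bonds that have to break are C8-N2 and N3-N6. The step drawn here, read from left to right, is a loss of dinitrogen from a 2-substituted tetrazole to a nitrile imine. The reactant is a five-membered ring of one carbon and four nitrogen atoms, linked in the sequence C8, N2, N6, N3, N7 and closed by the bond from N7 to C8. C8 carries a difluoromethyl group, a carbon with two fluorines and one hydrogen. N3 carries a phenyl group, and N2, N6 and N7 carry no substituent. Both bonds that break lie in the ring, one on each side of the N2-N6 pair, and their loss opens the ring and releases that pair as dinitrogen, drawn with a triple bond between N2 and N6. The other product is an open chain: the difluoromethyl group on C8, a triple bond from C8 to N7, and a single bond from N7 to N3. N7 bears a formal positive charge and N3 a formal negative charge. Every barrier is taken from the reactant at its lowest located minimum; no structure was relaxed in a solvent model: each such model acts on the gas-phase geometries as they are; barriers are told in electronic energy, at B3LYP-D3(BJ)/def2-SVP. For this step a barrier of 40.3 kcal/mol in the gas phase stands beside one of 42.3 kcal/mol in a conductor-like polarizable continuum model of acetonitrile, and the shift is +2.0 kcal/mol. Among the steps counted for the class, 274 in all, the median of the shifts is +3.0 kcal/mol, and +1.0 kcal/mol to +3.6 kcal/mol is the span of eight in ten; this step belongs to those counted and lies within that span. For a further step that belongs to this class, add 3.0 kcal/mol to the value in the gas phase, and the result estimates that step's barrier in the conductor-like model of acetonitrile; the margin on that is 2.0 kcal/mol, the farthest that the span runs from its median; the margin is as wide as the shift scatters in the class and says nothing of a model's accuracy; the margin of this class is larger than half of its median shift (2.0 kcal/mol against 3.0 kcal/mol): in eight of ten counted steps the barrier shifts the same way, by +1.0 kcal/mol at one end and +3.6 kcal/mol at the other. Carried out on this step, the rule gives 40.3 kcal/mol plus 3.0 kcal/mol, that is 43.3 kcal/mol; in the conductor-like model of acetonitrile the calculation finds 42.3 kcal/mol, so that 1.0 kcal/mol lies between the two, inside the margin; the barrier in the gas phase, left as it is, lies 2.0 kcal/mol from the value computed in the conductor-like model of acetonitrile.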